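Student: How high is the barrier when the four-membered ring of `CC1(O)CC(=O)N1` splits in two, and what does the transition state look like?

Tutor: Let me begin with what a forecaster thought on seeing only the structures. The forecaster pictured the step as a ring falling apart across two opposite sides. It reasoned that such a splitting would be uneven in its two cleavages. The forecaster held that the carbon-carbon bond should be the weaker partner and should go first. It expected the ring bond from nitrogen to the carbonyl carbon to stay closer to intact until the other cleavage had gone a long way.

Before I go on with that reasoning, look at the labelled reaction yourself: `C[C:1]1(O)[NH:2][C:6](=O)[CH2:7]1>>[H]/[N:2]=[C:1](\C)O.O=[C:6]=[CH2:7]`. The ring has four atoms. C1 carries a methyl group and a hydroxyl group. N2 carries a hydrogen. C6 is the carbonyl carbon, and C7 is the methylene carbon. Two ring bonds have to go: C1-C7 breaks and N2-C6 breaks. The two ring bonds that remain each end up inside one fragment. C1-N2 rises to a double bond in `[H]/N=C(\C)O`. C7-C6 rises to a double bond in `C=C=O`.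

Now the substituents, as the forecaster saw them. The forecaster argued that C1 would take on cationic character as the carbon-carbon bond stretched. It thought the lone pairs of the hydroxyl group and of the ring nitrogen would both support that positive carbon. The forecaster reasoned that C7 would pick up carbanion character spread into the neighbouring carbonyl group. To the forecaster the amide bond should be the harder one to cleave, since it was thought to have partial double-bond character. On lengths, the forecaster expected a greatly extended carbon-carbon distance and a slightly stretched nitrogen-carbon distance at the transition state.

On the position of the transition state, the forecaster assumed that the splitting would cost energy overall. It concluded that the transition state should therefore lie toward the products. On the height, the forecaster judged that the support at C1 should bring the barrier below that of a plain ring of this kind.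

Now to what the calculation gives, geometry first. The path starts from a C1-C7 distance of 1.57 Å at the reactant end of the path and an N2-C6 distance of 1.38 Å. At the saddle point, where the reacting atoms form a ring of four, the calculation gives 2.57 Å for C1-C7 and 1.61 Å for N2-C6 at the transition state. The saddle point has a single imaginary frequency of 387i cm-1.

How far has each bond gone? A word on terms: by bond order is meant the Wiberg bond order in the IAO basis, by charge the IAO charge, at B3LYP-D3(BJ)/def2-SVP. The calculation gives a bond order of 0.23 for C1-C7 at the transition state and a bond order of 0.69 for N2-C6. Counted as progress, C1-C7 has made 76% of its change in bond order, and N2-C6 has made 41% of its change in bond order. As for the sequence, along the path N2-C6 lags behind C1-C7, and the path has a single stage. The two bonds that stay in the fragments come out with a bond order of 1.42 for C7-C6 at the transition state and a bond order of 1.20 for C1-N2.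

What of the charges on the two carbons that part? The calculation finds C1 with a charge of 0.34 e at the reactant end of the path and C7 with a charge of -0.33 e. At the saddle point it finds C1 with a charge of 0.44 e at the transition state and C7 with a charge of -0.47 e.

Now your question about the height. A convention comes with it: the level is ωB97M-V/def2-TZVP//B3LYP-D3(BJ)/def2-SVP in the gas phase and the energies are given in electronic energy, unless something else is named; a barrier is counted from the minimum at the reactant end of the path. The calculation gives a barrier of 53.4 kcal/mol in electronic energy above the minimum at the reactant end of the path at ωB97M-V/def2-TZVP//B3LYP-D3(BJ)/def2-SVP in the gas phase. For the whole step it gives a reaction energy of 21.1 kcal/mol in electronic energy between the minima at the two ends of the path at ωB97M-V/def2-TZVP//B3LYP-D3(BJ)/def2-SVP in the gas phase.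

That leaves the verdicts, item by item. On the carbon-carbon distance: the blind forecast of 2.30 Å for C1-C7 at the transition state came out 0.27 Å too short. On the nitrogen-carbon distance: the forecast of 1.70 Å for N2-C6 came out 0.09 Å too long, which counts as a hit. On where the saddle point lies along the path: the blind forecast that the transition state would be late does not hold: this is a central transition state. On the height: the blind forecast of 42.0 kcal/mol for the barrier in electronic energy above the minimum at the reactant end of the path at ωB97M-V/def2-TZVP//B3LYP-D3(BJ)/def2-SVP in the gas phase came out 11.4 kcal/mol too low.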